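In `CC[N+:1](=[CH2:4])[O-:2].CC[N:9]=[C:5]=[S:8]>>CC[N:1]1[CH2:4][S:8]/[C:5](=[N:9]\CC)[O:2]1`, two bonds have to be made, C4-S8 and O2-C5, and no bond is drawn as breaking outright. C4-N1 drops to a single bond, and S8-C5 drops to a single bond. As a synthetic chemist I start by reading the left side: an ethyl group sits on N1, which carries the formal plus charge, O2 carries the formal minus charge, and C4 is a methylene end. On the other partner, an ethyl group sits on N9, and C5 stands between N9 and S8 with a double bond to each. C4 has to find S8, and O2 has to find C5. On the right side both formal charges are gone. N1, C4, S8, C5 and O2 make a five-membered ring, and N9 stays outside it, double-bonded to C5 and still carrying its ethyl group.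

The step drawn here, read from left to right, is a 1,3-dipolar cycloaddition of a nitrone to an isothiocyanate. This way round at the carbon-sulfur double bond is one of several ways in which these two partners could add: at either double bond of the isothiocyanate group, and either way round at each; calculation alone does not settle which way such partners take in an experiment.

I take the route as drawn and stay with it. Its saddle point and the minima on both sides were optimised at B3LYP-D3(BJ)/def2-SVP, and every other level here is a single point on those structures. Anyone planning around this step has plain questions. How high is the barrier? How far does that number differ from level to level? And how much energy comes back once the ring has formed?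

One convention first: unless the sentence names something else, read every energy as electronic energy at B3LYP-D3(BJ)/def2-SVP in the gas phase and every barrier as measured from the separated molecules. The step as drawn has to pass a barrier of 10.5 kcal/mol at B3LYP-D3(BJ)/def2-SVP in the gas phase, in electronic energy, above the separated molecules. The first single point on the same structures brings a barrier of 14.7 kcal/mol at B3LYP-D3(BJ)/def2-TZVP//B3LYP-D3(BJ)/def2-SVP in the gas phase, in electronic energy, above the separated molecules. The next one has a barrier of 12.5 kcal/mol at PBE0-D3(BJ)/def2-TZVP//B3LYP-D3(BJ)/def2-SVP in the gas phase, in electronic energy, above the separated molecules. The third comes out with a barrier of 12.5 kcal/mol at ωB97M-V/def2-TZVP//B3LYP-D3(BJ)/def2-SVP in the gas phase, in electronic energy, above the separated molecules.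

Now the energy of the whole step, from the two partners to the ring. The optimised structures themselves come with a -15.2 kcal/mol reaction energy at B3LYP-D3(BJ)/def2-SVP in the gas phase, in electronic energy, between the separate, relaxed molecules of the two sides. The first single point brings a -11.3 kcal/mol reaction energy at B3LYP-D3(BJ)/def2-TZVP//B3LYP-D3(BJ)/def2-SVP in the gas phase, in electronic energy, between the separate, relaxed molecules of the two sides. The next one has a -20.0 kcal/mol reaction energy at PBE0-D3(BJ)/def2-TZVP//B3LYP-D3(BJ)/def2-SVP in the gas phase, in electronic energy, between the separate, relaxed molecules of the two sides. The third comes out with a -21.3 kcal/mol reaction energy at ωB97M-V/def2-TZVP//B3LYP-D3(BJ)/def2-SVP in the gas phase, in electronic energy, between the separate, relaxed molecules of the two sides.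

Back to the saddle point, and to how each barrier stands against the one from the level of the optimisation. From B3LYP-D3(BJ)/def2-SVP to B3LYP-D3(BJ)/def2-TZVP//B3LYP-D3(BJ)/def2-SVP the barrier, counted from the separated molecules, rises by 4.2 kcal/mol; both barriers are in electronic energy in the gas phase. Next in the same order, from B3LYP-D3(BJ)/def2-SVP to PBE0-D3(BJ)/def2-TZVP//B3LYP-D3(BJ)/def2-SVP the barrier, counted from the separated molecules, rises by 2.0 kcal/mol; both barriers are in electronic energy in the gas phase. For the last of the three, from B3LYP-D3(BJ)/def2-SVP to ωB97M-V/def2-TZVP//B3LYP-D3(BJ)/def2-SVP the barrier, counted from the separated molecules, rises by 2.0 kcal/mol; both barriers are in electronic energy in the gas phase.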